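`C[C:6]1=[CH:10][CH:4]=[C:2](C(F)F)[CH2:8][S:9](=O)(=O)[CH2:1]1`

C8-S9 and C1-S9 are the two bonds we have to break, and we write the whole step on the board: `C[C:6]1=[CH:10][CH:4]=[C:2](C(F)F)[CH2:8][S:9](=O)(=O)[CH2:1]1>>C[C:6](/[CH:10]=[CH:4]\[C:2](C(F)F)=[CH2:8])=[CH2:1].O=[S:9]=O`. Reading round the ring, we count seven atoms: C6, C10, C4, C2, C8, S9 and C1. C6 carries the methyl group and C2 the difluoromethyl group. S9 leaves with its two oxygens. The carbon chain is rewritten as well. C8-C2 rises to a double bond, C4-C10 rises to a double bond and C6-C1 rises to a double bond, while C2-C4 drops to a single bond and C10-C6 drops to a single bond.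

The step drawn here, read from left to right, is a cheletropic loss of sulfur dioxide from a 2,7-dihydrothiepine 1,1-dioxide to a hexa-1,3,5-triene whose middle double bond is cis along the chain.

Now we put our questions on the board. How high does the saddle point stand above the reactant? What is the energy between the two sides? And how far do those numbers differ from one level to the next, on the same structures?

The saddle point and the minima on both sides are optimised at B3LYP-D3(BJ)/def2-SVP, and every other level we take up is a single point on those structures. The level is B3LYP-D3(BJ)/def2-SVP in the gas phase and the energies are given in electronic energy, unless something else is named; a barrier is counted from the reactant at its lowest located minimum. We begin with a barrier of 21.2 kcal/mol at B3LYP-D3(BJ)/def2-SVP in the gas phase, in electronic energy, above the reactant at its lowest located minimum. Beside it on the board goes a reaction energy of 20.2 kcal/mol at B3LYP-D3(BJ)/def2-SVP in the gas phase, in electronic energy, between the separate, relaxed molecules of the two sides.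

Our next single point yields a barrier of 20.2 kcal/mol at B3LYP/def2-SVP//B3LYP-D3(BJ)/def2-SVP in the gas phase, in electronic energy, above the reactant at its lowest located minimum. For the two sides, we write down a reaction energy of 11.5 kcal/mol at B3LYP/def2-SVP//B3LYP-D3(BJ)/def2-SVP in the gas phase, in electronic energy, between the separate, relaxed molecules of the two sides.

Then we change the basis set, and the calculation arrives at a barrier of 22.9 kcal/mol at B3LYP/6-31G(d)//B3LYP-D3(BJ)/def2-SVP in the gas phase, in electronic energy, above the reactant at its lowest located minimum. The two sides now stand at a reaction energy of 14.1 kcal/mol at B3LYP/6-31G(d)//B3LYP-D3(BJ)/def2-SVP in the gas phase, in electronic energy, between the separate, relaxed molecules of the two sides. Against the level of the geometry, going from B3LYP-D3(BJ)/def2-SVP to B3LYP/6-31G(d)//B3LYP-D3(BJ)/def2-SVP, in electronic energy in the gas phase, raises the barrier, counted from the reactant at its lowest located minimum, by 1.7 kcal/mol.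

Keeping the basis set of the optimisation, we now write down a barrier of 29.3 kcal/mol at PBE0-D3(BJ)/def2-SVP//B3LYP-D3(BJ)/def2-SVP in the gas phase, in electronic energy, above the reactant at its lowest located minimum. With it comes a reaction energy of 31.5 kcal/mol at PBE0-D3(BJ)/def2-SVP//B3LYP-D3(BJ)/def2-SVP in the gas phase, in electronic energy, between the separate, relaxed molecules of the two sides. For this pair of levels, going from B3LYP-D3(BJ)/def2-SVP to PBE0-D3(BJ)/def2-SVP//B3LYP-D3(BJ)/def2-SVP, in electronic energy in the gas phase, raises the barrier, counted from the reactant at its lowest located minimum, by 8.1 kcal/mol.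

Two levels remain, and they share a functional. The smaller name on our list of basis sets is beside the point here, so we simply take them in turn.

The calculation now delivers a barrier of 32.1 kcal/mol at M06-2X/6-311+G(d,p)//B3LYP-D3(BJ)/def2-SVP in the gas phase, in electronic energy, above the reactant at its lowest located minimum. Its partner for the two sides is a reaction energy of 23.7 kcal/mol at M06-2X/6-311+G(d,p)//B3LYP-D3(BJ)/def2-SVP in the gas phase, in electronic energy, between the separate, relaxed molecules of the two sides. As a shift, going from B3LYP-D3(BJ)/def2-SVP to M06-2X/6-311+G(d,p)//B3LYP-D3(BJ)/def2-SVP, in electronic energy in the gas phase, raises the barrier, counted from the reactant at its lowest located minimum, by 10.9 kcal/mol.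

On the last line of the board we enter a barrier of 36.0 kcal/mol at M06-2X/def2-TZVP//B3LYP-D3(BJ)/def2-SVP in the gas phase, in electronic energy, above the reactant at its lowest located minimum. Next to it we enter a reaction energy of 26.5 kcal/mol at M06-2X/def2-TZVP//B3LYP-D3(BJ)/def2-SVP in the gas phase, in electronic energy, between the separate, relaxed molecules of the two sides. And for this final level, going from B3LYP-D3(BJ)/def2-SVP to M06-2X/def2-TZVP//B3LYP-D3(BJ)/def2-SVP, in electronic energy in the gas phase, raises the barrier, counted from the reactant at its lowest located minimum, by 14.8 kcal/mol.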